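`C1[c:3]2[n:2][cH:1][cH:5][n:7]2[CH2:9]1`

Two bonds have to be made and one has to be broken. C5-H9 forms, C9-C3 forms, and C9-H9 breaks. The reactant is `C1[c:3]2[n:2][cH:1][cH:5][n:7]2[CH2:9]1`, a five-membered ring with two nitrogen atoms that shares the C3-N7 edge with a four-membered ring. The product is `C1[C@:3]23[N:2]=[CH:1][CH2:5][N:7]2[C@H:9]13`.

What do the drawings say about the route of the hydrogen? H9 starts on C9, the saturated carbon next to N7, and ends on C5, the ring carbon on the other side of N7. C9 is joined to N7 in both drawings, and N7 is joined to C3, so the new bond C9-C3 closes a three-membered ring of C9, N7 and C3. The carbon left in the four-membered ring is joined to C3 and to C9, so a second three-membered ring closes on the same bond. The reacting atoms at the transition state make up a ring of five atoms.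

Three questions are open. Do the three bond changes come one by one or as a group? Where on the path does the transition state lie? How high is the barrier?

Two conventions are needed for the walk along the path. For energies, unless something else is named, an energy here is an electronic energy at B3LYP-D3(BJ)/def2-SVP in the gas phase, and a barrier is counted from the minimum at the reactant end of the path. For the bonds, charges are IAO charges and bond orders are Wiberg bond orders in the IAO basis.

Where do the atoms stand at the reactant end of the stretch? The things to look at are the distance from H9 to its destination C5, the gap across the four-membered ring between C9 and C3, and the bond that still holds H9. The calculation gives these values: 1% into the stretch of the path in which the bonds change, the electronic energy at B3LYP-D3(BJ)/def2-SVP in the gas phase stands at 27.9 kcal/mol above the minimum at the reactant end of the path; C5-H9 is 2.27 Å long (bond order 0.00), C9-C3 is 1.84 Å long (0.13), C9-H9 is 1.11 Å long (0.94).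

Next to look at is the order of events among the three bonds. Does H9 leave C9 while it is taken up by C5? According to the calculation, along the path C9-H9 and C5-H9 change together. And the ring closure relative to the hydrogen's arrival? Here along the path C9-C3 and C5-H9 change together. As for the shape of the whole process, along the path the bonds change in one stage.

Where is the top of the path? The calculation finds that the transition state comes at 60% of the stretch of the path in which the bonds change. How do the atoms stand there? The same three distances are the ones to read: 60% into the stretch of the path in which the bonds change, the electronic energy at B3LYP-D3(BJ)/def2-SVP in the gas phase stands at 97.2 kcal/mol above the minimum at the reactant end of the path; C5-H9 is 1.35 Å long (bond order 0.53), C9-C3 is 1.68 Å long (0.48), C9-H9 is 1.64 Å long (0.37).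

How high is that top? The path's own level gives a barrier of 97.2 kcal/mol in electronic energy above the minimum at the reactant end of the path at B3LYP-D3(BJ)/def2-SVP in the gas phase. A second energy on the same geometries gives a barrier of 93.7 kcal/mol in electronic energy above the minimum at the reactant end of the path at ωB97M-V/def2-TZVP//B3LYP-D3(BJ)/def2-SVP in the gas phase.

What remains is the product end of the stretch. There the points of interest are the bond of H9 to C5, the closed C9-C3 bond, the distance H9 has put between itself and C9, and the energy at which the path arrives. The calculation gives the following: 98% into the stretch of the path in which the bonds change, the electronic energy at B3LYP-D3(BJ)/def2-SVP in the gas phase stands at 78.7 kcal/mol above the minimum at the reactant end of the path; C5-H9 is 1.13 Å long (bond order 0.86), C9-C3 is 1.56 Å long (0.80), C9-H9 is 2.12 Å long (0.05).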